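`C[N+:4](=[CH2:6])[CH-:1]/[C:10](C)=[C:7](/F)[CH3:3]`

The bonds to make and break here are H3-C6 and H3-C3, in `C[N+:4](=[CH2:6])[CH-:1]/[C:10](C)=[C:7](/F)[CH3:3]>>C[N:4]([CH3:6])/[CH:1]=[C:10](/C)[C:7](F)=[CH2:3]`. The step drawn here, read from left to right, is a [1,6] shift of hydrogen from a methyl group, cis to the dipole on the far carbon of the vinyl group, to the methylene end of a vinyl azomethine ylide, giving an N-methyl-1-aminodiene. In the reactant, N4 carries a formal positive charge and bears a methyl group, a double bond to the methylene carbon C6 and a single bond to C1. C1 carries a formal negative charge and one hydrogen, and it is joined to C10. C10 bears a methyl group and a double bond to C7. C7 bears the fluorine and the methyl carbon C3, which holds H3. H3-C3 breaks and H3-C6 forms. N4-C6 drops to a single bond, and C6 is now a methyl group on an uncharged N4. C3-C7 rises to a double bond, C10-C1 rises to a double bond, and C7-C10 drops to a single bond. Both barriers count from the reactant at its lowest located minimum, at B3LYP-D3(BJ)/def2-SVP in the gas phase, with geometries and harmonic frequencies of that level; in this class one molecule passes through the saddle point. To the electronic barrier is added the change in zero-point energy, the energy that a molecule's vibrations keep even at absolute zero. This step's barrier goes from 3.9 kcal/mol in electronic energy to 2.2 kcal/mol with zero-point energy: by -1.7 kcal/mol. 127 steps counted for the class: a median correction of -1.6 kcal/mol, four in five between -2.1 kcal/mol and -1.2 kcal/mol; this step's correction lies inside that range. The class's lesson for a further step: electronic barrier less 1.6 kcal/mol for the barrier with zero-point energy; a margin of 0.5 kcal/mol covered at least four in five counted steps. The rule's answer for this step is 2.3 kcal/mol, the calculated barrier 2.2 kcal/mol; they part by 0.1 kcal/mol: inside the margin.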